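Bonds to make and break in `OC[c:11]1[n:4][n:5][cH:10][n:6][n:7]1.C[C:3]#[CH:2]>>C[C:3]1=[CH:2][C@H:10]2[N:5]=[N:4][C@:11]1(CO)[N:7]=[N:6]2`: C11-C3 and C10-C2 form. Nothing is broken outright: every atom keeps the neighbours it started with. Now the drawing, atom by atom. In `OC[c:11]1[n:4][n:5][cH:10][n:6][n:7]1`, C11 carries the hydroxymethyl group and C10 its hydrogen, and the six-membered ring links these two carbons through N4 and N5 on one side and through N7 and N6 on the other. In `[CH:2]#[C:3]C`, C3 bears the methyl group and C2 the terminal hydrogen. So the carbon with the methyl group ends up bonded to the carbon with the hydroxymethyl group. In `C[C:3]1=[CH:2][C@H:10]2[N:5]=[N:4][C@:11]1(CO)[N:7]=[N:6]2`, C11 and C10 are bridgeheads joined by three two-atom bridges: N4 with N5, N7 with N6, and C3 with C2. As drawn, C3-C2 goes from triple to double, N4-N5 and N7-N6 rise to double bonds, and C11-N4, C11-N7, N5-C10 and N6-C10 drop to single bonds.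

The step drawn here, read from left to right, is a Diels-Alder reaction of an azine with an alkyne.

The saddle point and the minima on both sides were optimised at B3LYP-D3(BJ)/def2-SVP, and every other level here is a single point on those structures. How high is the barrier? What does the reaction energy come to? And how far apart do the numbers lie from level to level, with the structures left as they are?

The setting, unless another is named: electronic energy, B3LYP-D3(BJ)/def2-SVP, the gas phase, with a barrier measured from the separated molecules. In the calculation, the step has a barrier of 10.9 kcal/mol above the separated molecules, in electronic energy at B3LYP-D3(BJ)/def2-SVP in the gas phase. For the overall change, the computed value is a reaction energy of -41.5 kcal/mol between the separate, relaxed molecules of the two sides, in electronic energy at B3LYP-D3(BJ)/def2-SVP in the gas phase.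

Now the single points, one functional after another, and within a functional one basis set after another. The first keeps the basis set of the optimisation and yields a barrier of 19.4 kcal/mol above the separated molecules, in electronic energy at B3LYP/def2-SVP//B3LYP-D3(BJ)/def2-SVP in the gas phase. Its counterpart for the overall change is a reaction energy of -33.1 kcal/mol between the separate, relaxed molecules of the two sides, in electronic energy at B3LYP/def2-SVP//B3LYP-D3(BJ)/def2-SVP in the gas phase. With B3LYP-D3(BJ)/def2-SVP as the reference, B3LYP/def2-SVP//B3LYP-D3(BJ)/def2-SVP gives a barrier, counted from the separated molecules, that is 8.5 kcal/mol higher, in electronic energy in the gas phase.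

Next comes another functional on another basis set, which yields a barrier of 11.7 kcal/mol above the separated molecules, in electronic energy at M06-2X/6-31G(d)//B3LYP-D3(BJ)/def2-SVP in the gas phase. The overall change here comes out as a reaction energy of -45.0 kcal/mol between the separate, relaxed molecules of the two sides, in electronic energy at M06-2X/6-31G(d)//B3LYP-D3(BJ)/def2-SVP in the gas phase. With B3LYP-D3(BJ)/def2-SVP as the reference, M06-2X/6-31G(d)//B3LYP-D3(BJ)/def2-SVP moves the barrier, counted from the separated molecules, by no more than 0.8 kcal/mol, in electronic energy in the gas phase: the two values count as about the same.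

What happens when that functional moves to the next basis set? On the same geometries the answer is a barrier of 16.2 kcal/mol above the separated molecules, in electronic energy at M06-2X/def2-TZVP//B3LYP-D3(BJ)/def2-SVP in the gas phase. Beside it stands a reaction energy of -37.9 kcal/mol between the separate, relaxed molecules of the two sides, in electronic energy at M06-2X/def2-TZVP//B3LYP-D3(BJ)/def2-SVP in the gas phase. With B3LYP-D3(BJ)/def2-SVP as the reference, M06-2X/def2-TZVP//B3LYP-D3(BJ)/def2-SVP gives a barrier, counted from the separated molecules, that is 5.3 kcal/mol higher, in electronic energy in the gas phase.

The last single point brings a third functional on that same basis set, and it yields a barrier of 11.8 kcal/mol above the separated molecules, in electronic energy at PBE0-D3(BJ)/def2-TZVP//B3LYP-D3(BJ)/def2-SVP in the gas phase. The overall change comes out as a reaction energy of -45.5 kcal/mol between the separate, relaxed molecules of the two sides, in electronic energy at PBE0-D3(BJ)/def2-TZVP//B3LYP-D3(BJ)/def2-SVP in the gas phase. With B3LYP-D3(BJ)/def2-SVP as the reference, PBE0-D3(BJ)/def2-TZVP//B3LYP-D3(BJ)/def2-SVP moves the barrier, counted from the separated molecules, by no more than 0.9 kcal/mol, in electronic energy in the gas phase: the two values count as about the same.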